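`Br[c:5]1[cH:8][cH:3]o[cH:1]1.c1ccc(/[CH:9]=[N:7]/c2ncco2)cc1`

The bonds we have to make are C3-C9 and C1-N7, and the whole step goes on the board as `Br[c:5]1[cH:8][cH:3]o[cH:1]1.c1ccc(/[CH:9]=[N:7]/c2ncco2)cc1>>Br[C:5]1=[CH:8][C@H:3]2O[C@@H:1]1[N:7](c1ncco1)[C@H:9]2c1ccccc1`. In the furan ring, C1 and C3 are the two carbons bonded to oxygen, C5 carries the bromine and C8 carries a hydrogen. In the imine, C9 carries the phenyl ring and N7 the oxazole ring. Reading across the arrow, C9-N7 drops to a single bond, C3-C8 drops to a single bond, C5-C1 drops to a single bond, and C8-C5 rises to a double bond. In the product the oxygen bridges C1 and C3, and the bromine stays on C5. The step drawn here, read from left to right, is a hetero-Diels-Alder reaction of a diene with a heterodienophile.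

We optimise the saddle point and the minima on both sides at B3LYP-D3(BJ)/def2-SVP in gas phase. At that saddle point the reacting atoms form a ring of six atoms, and the transition state is endo, with phenyl as the reference group. How high is the barrier? What does each further level make of it? And what of the energy of the whole step?

Before any number, a convention: unless the sentence names something else, read every energy as electronic energy at B3LYP-D3(BJ)/def2-SVP in the gas phase and every barrier as measured from the separated molecules. Our starting number is a 23.6 kcal/mol barrier at B3LYP-D3(BJ)/def2-SVP in the gas phase, in electronic energy, above the separated molecules. Next on the board we write a 35.3 kcal/mol barrier at B3LYP/def2-SVP//B3LYP-D3(BJ)/def2-SVP in the gas phase, in electronic energy, above the separated molecules. The line beneath it carries a 23.0 kcal/mol barrier at B3LYP-D3(BJ)/6-31G(d)//B3LYP-D3(BJ)/def2-SVP in the gas phase, in electronic energy, above the separated molecules. Then comes a 22.7 kcal/mol barrier at PBE0-D3(BJ)/def2-TZVP//B3LYP-D3(BJ)/def2-SVP in the gas phase, in electronic energy, above the separated molecules. The column of barriers closes with a 24.3 kcal/mol barrier at ωB97M-V/def2-TZVP//B3LYP-D3(BJ)/def2-SVP in the gas phase, in electronic energy, above the separated molecules.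

Now the two ends of the step, with the levels in the same order. We open this column with a -0.2 kcal/mol reaction energy at B3LYP-D3(BJ)/def2-SVP in the gas phase, in electronic energy, between the separate, relaxed molecules of the two sides. Beside it goes an 11.3 kcal/mol reaction energy at B3LYP/def2-SVP//B3LYP-D3(BJ)/def2-SVP in the gas phase, in electronic energy, between the separate, relaxed molecules of the two sides. The next entry is a -0.3 kcal/mol reaction energy at B3LYP-D3(BJ)/6-31G(d)//B3LYP-D3(BJ)/def2-SVP in the gas phase, in electronic energy, between the separate, relaxed molecules of the two sides. After that we note a -4.9 kcal/mol reaction energy at PBE0-D3(BJ)/def2-TZVP//B3LYP-D3(BJ)/def2-SVP in the gas phase, in electronic energy, between the separate, relaxed molecules of the two sides. The column ends with a -5.8 kcal/mol reaction energy at ωB97M-V/def2-TZVP//B3LYP-D3(BJ)/def2-SVP in the gas phase, in electronic energy, between the separate, relaxed molecules of the two sides.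

How far does each barrier stand from the one at the level of the optimisation? We go down the levels once more. With B3LYP-D3(BJ)/def2-SVP as the reference, B3LYP/def2-SVP//B3LYP-D3(BJ)/def2-SVP gives a barrier, counted from the separated molecules, that is 11.7 kcal/mol higher, in electronic energy in the gas phase. Next on our list, with B3LYP-D3(BJ)/def2-SVP as the reference, B3LYP-D3(BJ)/6-31G(d)//B3LYP-D3(BJ)/def2-SVP moves the barrier, counted from the separated molecules, by no more than 0.6 kcal/mol, in electronic energy in the gas phase: the two values count as about the same. Moving along the board, with B3LYP-D3(BJ)/def2-SVP as the reference, PBE0-D3(BJ)/def2-TZVP//B3LYP-D3(BJ)/def2-SVP moves the barrier, counted from the separated molecules, by no more than 0.9 kcal/mol, in electronic energy in the gas phase: the two values count as about the same. At the end of the list, with B3LYP-D3(BJ)/def2-SVP as the reference, ωB97M-V/def2-TZVP//B3LYP-D3(BJ)/def2-SVP moves the barrier, counted from the separated molecules, by no more than 0.7 kcal/mol, in electronic energy in the gas phase: the two values count as about the same.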